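`C[C:7]#[N+:3][C-:2](c1ccc(Br)cc1)[CH:6]=[CH2:1]>>C[C:7]1=[N:3][C:2](c2ccc(Br)cc2)=[CH:6][CH2:1]1`

`CO[C-:2]([CH:6]=[CH2:1])[N+:3]#[C:7]C>>CO[C:2]1=[CH:6][CH2:1][C:7](C)=[N:3]1`

The two reactions drawn here belong to one class: read from left to right, each is a 1,5-electrocyclisation of a C-vinyl nitrile ylide.

One group separates the two structures: C2 carries the 4-bromophenyl group in the 4-bromophenyl member and the methoxy group, attached through its oxygen, in the methoxy member. Everything else is the same. Each reactant is an open chain of five atoms, C1, C6, C2, N3 and C7, with a methyl group on C7. C1 is the methylene end of a vinyl group, joined by a double bond to C6, and C6 is attached to C2. As drawn, C2 bears the negative formal charge, N3 bears the positive one, and N3 is triple-bonded to C7. In both members the two ends of the chain meet: C7-C1 forms. In the same step C6-C1 drops to a single bond and C2-C6 rises to a double bond, while the link from C7 to N3 is drawn double in the product. No bond breaks. The changed group stands on C2, the middle atom of the chain: this atom takes on no new neighbour, and it lies two bonds from each end of the new bond. Each product is a neutral five-membered ring holding one nitrogen and one methylene group.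

No structure is optimised anew for either level: the geometries are those of B3LYP-D3(BJ)/def2-SVP; both members' barriers are counted from the reactant at its lowest located minimum; the barriers are given in electronic energy, in the gas phase; two barriers that lie 1.0 kcal/mol or less apart count as too close to call. The 4-bromophenyl member's barrier stands at 12.2 kcal/mol and the methoxy member's at 11.2 kcal/mol at B3LYP/def2-SVP: 1.0 kcal/mol apart, and so too close to call. At B3LYP-D3(BJ)/def2-SVP the barrier is 11.4 kcal/mol for the 4-bromophenyl member and 10.1 kcal/mol for the methoxy member: the two lie 1.3 kcal/mol apart, and the methoxy member has the lower barrier. Between B3LYP/def2-SVP and B3LYP-D3(BJ)/def2-SVP the two barriers move by -0.8 kcal/mol (the 4-bromophenyl member) and -1.1 kcal/mol (the methoxy member): the gap (the methoxy member's barrier less the 4-bromophenyl member's) goes from -1.0 kcal/mol to -1.3 kcal/mol and so moves by 0.3 kcal/mol. With 112 pairs of 98 reactions of this class counted, a single barrier moves by a median of 1.1 kcal/mol, the gap of a pair by a median of 0.4 kcal/mol, signs left aside; eight of ten gaps stay within 0.8 kcal/mol; 61 of the pairs have a gap that is called at B3LYP/def2-SVP: at B3LYP-D3(BJ)/def2-SVP the order is kept in 47 of these, turned round in none and too close to call in 14; this pair is among those counted. As for a further pair of this class, carry the gap over from B3LYP/def2-SVP to B3LYP-D3(BJ)/def2-SVP unchanged and allow 0.8 kcal/mol, which covers eight cases of ten; against a gap's 0.4 kcal/mol, a barrier's own median move is 1.1 kcal/mol: twice as much or more; how true either level is lies outside these numbers. Worked on this pair: a move of 0.3 kcal/mol, within the allowance of 0.8 kcal/mol; at B3LYP/def2-SVP the two are too close to call; at B3LYP-D3(BJ)/def2-SVP the methoxy member has the lower barrier.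

How often such an estimate holds was counted on some computed cases of the class; for further cases it may hold less often.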